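The bonds to make and break, named by their labels, are your way into this reaction: `CC(=O)Oc1ccc([C:9]#[N+:5][S-:8])cc1.C[CH:6]=[CH2:3]>>CC(=O)Oc1ccc([C:9]2=[N:5][S:8][C@@H:6](C)[CH2:3]2)cc1`. The step drawn here, read from left to right, is a 1,3-dipolar cycloaddition of a nitrile sulfide to an alkene.

What has to be made? C9-C3 forms and S8-C6 forms, two new bonds between the two molecules. What has to be broken? Nothing outright: the two other bonds that change keep their atoms joined. C9-N5, drawn as a triple bond in the reactant, is a double bond in the product, and C3-C6 drops to a single bond.

Who are the partners? In `CC(=O)Oc1ccc([C:9]#[N+:5][S-:8])cc1` a benzene ring carries two groups, para to each other. One is the ester group, an acetyl group on an oxygen of the ring. The other is the chain of C9, N5 and S8, joined to the ring through C9. N5 carries a formal plus charge, S8 a formal minus charge, and the molecule as a whole is neutral. In `[CH2:3]=[CH:6]C`, propene, C3 is the methylene end of the double bond, and C6 bears one hydrogen and the methyl group.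

Which end meets which? As drawn, C9 bonds to the methylene end, C3, and S8 bonds to the methyl-bearing carbon, C6.

What is new in the product? A five-membered ring of C9, N5, S8, C6 and C3, with the formal charges gone. C9 bears the benzene ring, and C6 is a stereocentre, drawn with one configuration, that keeps its methyl group and its hydrogen.

B3LYP-D3(BJ)/def2-SVP, gas phase, for energies, geometries and harmonic frequencies alike; in this class two molecules meet at the saddle point, and both barriers count from the separated molecules. Zero-point energy is what a molecule's vibrations keep at absolute zero; a barrier takes in its change from starting point to saddle point. 5.0 kcal/mol in electronic energy, 6.0 kcal/mol with zero-point energy: a correction of +1.0 kcal/mol. 491 reactions of the class are counted: their median correction is +1.0 kcal/mol, and four of five run from +0.7 kcal/mol to +1.3 kcal/mol. Among these reactions a correction of +1.0 kcal/mol brought the electronic barrier to the one with zero-point energy, within a margin of 0.3 kcal/mol, in at least four cases in five. For this reaction the sum is 6.0 kcal/mol, the computed barrier 6.0 kcal/mol: a gap of 0.0 kcal/mol, inside the margin.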